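`COC[C:8]1=[CH:6][C@H:1](c2ccccc2)[N:2]=[N:7][CH2:3]1>>COC[C:8](/[CH:6]=[CH:1]\c1ccccc1)=[CH2:3].[N:2]#[N:7]`

`COC(=O)O[C:8]1=[CH:6][C@H:1](c2ccccc2)[N:2]=[N:7][CH2:3]1>>COC(=O)O[C:8](/[CH:6]=[CH:1]\c1ccccc1)=[CH2:3].[N:2]#[N:7]`

One class holds both reactions shown: taken from left to right as drawn, either one is a retro-Diels-Alder loss of dinitrogen from a 3,6-dihydropyridazine to a diene.

The ring on the left-hand side has the same six atoms in the methoxymethyl member and in the methoxycarbonyloxy member, in the sequence C1, N2, N7, C3, C8, C6, with C6 joined back to C1. A double bond links N2 and N7, and another links C6 and C8. C1 bears a phenyl group and one hydrogen, and C3 is a methylene carbon. The right-hand side of each reaction holds two molecules: dinitrogen, made of N2 and N7, and an open-chain diene with the carbon sequence C3, C8, C6, C1, drawn cis about the bond between C6 and C1. C1-N2 breaks and C3-N7 breaks. C1-C6 rises to a double bond, and C8-C3 rises to a double bond. N7-N2 rises to a triple bond. C6-C8 drops to a single bond. The one group that is changed stands on C8: in the methoxymethyl member it is a methoxymethyl group, bound through carbon, and in the methoxycarbonyloxy member a methoxycarbonyloxy group, bound through oxygen. On the left-hand side C8 is a ring atom next to C3, and C1 lies two bonds away from it. On the right-hand side the group stands on the inner diene carbon C8, between the methylene end C3 and C6.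

Lower means more negative or less positive, and a lower member is named only where the two differ by more than 1.0 kcal/mol; for both members the reaction energy is taken between the separate, relaxed molecules of the two sides, right-hand side less left-hand side; what is compared throughout is the electronic reaction energy in the gas phase; reactants and products keep the structures optimised at B3LYP-D3(BJ)/def2-SVP, at whichever level their energy is computed.

For the reaction energy at M06-2X/def2-TZVP the calculation returns -35.9 kcal/mol for the methoxymethyl member and -37.7 kcal/mol for the methoxycarbonyloxy member; the methoxycarbonyloxy member's reaction energy is the lower of the two, by 1.8 kcal/mol.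

The reaction energies at ωB97M-V/def2-TZVP are -33.9 kcal/mol (the methoxymethyl member) and -36.2 kcal/mol (the methoxycarbonyloxy member): the methoxycarbonyloxy member is lower in reaction energy by 2.3 kcal/mol.

Run the methoxycarbonyloxy member's reaction forwards and the methoxymethyl member's backwards, on paper: the energy of that exchange is the methoxycarbonyloxy member's reaction energy less the methoxymethyl member's.

The methoxymethyl member's reaction energy shifts by +2.0 kcal/mol between M06-2X/def2-TZVP and ωB97M-V/def2-TZVP; the methoxycarbonyloxy member's shifts by +1.5 kcal/mol; the difference between the two changes by 0.5 kcal/mol, from -1.8 kcal/mol to -2.3 kcal/mol.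

Within the class (315 counted pairs from 253 reactions), signs aside, the median is 1.2 kcal/mol for a reaction energy's shift and 0.3 kcal/mol for a difference's change, and 0.6 kcal/mol bounds the change in eight pairs out of ten; ranking is possible at M06-2X/def2-TZVP for 227 pairs: at ωB97M-V/def2-TZVP the ranking comes out the same in 211, opposite in none, too close to call in 16; this pair was itself counted.

If the pair is a new one of this class, take the difference at ωB97M-V/def2-TZVP to be its value at M06-2X/def2-TZVP: within 0.6 kcal/mol of that value eight times out of ten; of the 227 ranked pairs the ranking survives in 211; single reaction energies are shifted at least twice as much, 1.2 kcal/mol against 0.3 kcal/mol in the median; the accuracy of either level is not what these counts test.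

This pair: a change of 0.5 kcal/mol in the difference, within the 0.6 kcal/mol that covers eight pairs in ten; the methoxycarbonyloxy member stays the lower member, at M06-2X/def2-TZVP and at ωB97M-V/def2-TZVP.

How often such an estimate holds was counted on some computed cases of the class; for further cases it may hold less often.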